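The question is which bonds change in `C[O:2][C@:5]1(CC2CCC2)[N:4]=[N:7]1>>C[O:2][C:5]CC1CCC1.[N:4]#[N:7]`, and how this step runs from its reactant to its products.

C5 carries the methoxy group through O2, a methylene group that leads on to the cyclobutane ring, and the two nitrogen atoms N4 and N7. The drawn reactant holds a three-membered ring with a nitrogen-nitrogen double bond, and a four-membered ring of carbon atoms. Two bonds must break, C5-N4 and C5-N7. N4-N7 is drawn double on the left and triple on the right. C5 on the right is bonded to O2 and to the methylene carbon alone. As drawn, from left to right, this step is a loss of dinitrogen from a diazirine to a carbene.

Several things stay open at this point. Do the two carbon-nitrogen bonds change in a single stretch of the path, or does an intermediate stand between them? How long are they at the saddle point, and how far has each come? Does O2-C5, drawn single on both sides, take part? What happens to the charge on C5?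

Along the path the bonds change in one stage. In the optimised reactant the ring has C5-N4 measuring 1.45 Å at the reactant end of the path and C5-N7 measuring 1.46 Å. The saddle point, a structure with a single imaginary frequency of 512i cm-1, has 1.72 Å for C5-N4 and 2.02 Å for C5-N7 at the transition state.

For the question of how far each bond has come, a definition is needed. By bond order is meant the Wiberg bond order in the IAO basis, by charge the IAO charge, at B3LYP-D3(BJ)/def2-SVP. The same structure has a bond order of 0.68 for C5-N4 at the transition state and a bond order of 0.52 for C5-N7. C5-N4 stands at 28% of its change in bond order, and C5-N7 stands at 45% of its change in bond order. The two breaking bonds have made 36% of their change in bond order on average, and the transition state is early.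

The bond to the methoxy group comes next: the saddle point has a bond order of 1.25 for O2-C5 at the transition state, beside a bond order of 2.33 for N4-N7. As for the charge, the calculation places C5 with a charge of 0.33 e at the reactant end of the path and C5 with a charge of 0.16 e at the transition state.

That leaves the energy: how high is the saddle point, and where does the step end? Unless something else is named, an energy here is an electronic energy at ωB97M-V/def2-TZVP on geometries from B3LYP-D3(BJ)/def2-SVP in the gas phase, and a barrier is counted from the minimum at the reactant end of the path. The climb comes out as a 29.5 kcal/mol barrier in electronic energy above the minimum at the reactant end of the path at ωB97M-V/def2-TZVP//B3LYP-D3(BJ)/def2-SVP in the gas phase. The step closes with a reaction energy of -3.5 kcal/mol in electronic energy between the minima at the two ends of the path at ωB97M-V/def2-TZVP//B3LYP-D3(BJ)/def2-SVP in the gas phase.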